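`O=C(O)[C@]12[C@@]3(C[C@H](C=C1C(C)C)[C@@]2(CO)C[C@H]1[C@H]3CC[C@H]1C)[CH:8]=[O:10].C1C[C:6](=[CH:1]CC1)[N:9]1[C@H]([C:2]([OH:4])=O)CCC1`

Groups around the reacting atoms first. In the substrate, C8 is an aldehyde carbon double-bonded to O10, and it sits on a ring carbon that carries no hydrogen. In the cyclohexanone proline enamine, C1 is a ring carbon bearing one hydrogen and double-bonded to C6, and C6 carries N9. The ring carbon next to N9 carries the carboxylic acid, with C2 bonded to O4 and O4 bearing H4.

The step as drawn: `O=C(O)[C@]12[C@@]3(C[C@H](C=C1C(C)C)[C@@]2(CO)C[C@H]1[C@H]3CC[C@H]1C)[CH:8]=[O:10].C1C[C:6](=[CH:1]CC1)[N:9]1[C@H]([C:2]([OH:4])=O)CCC1>>[C:6]1(/CCCC[C@@H:1]1[C@H:8]([C@]12C[C@H]3[C@@]([C@@]1(C(C(C)C)=C3)C(=O)O)(CO)C[C@H]1[C@H]2CC[C@H]1C)[OH:10])=[N+:9]1/CCC[C@H]1[C:2](=O)[O-:4]`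

C8-C1 forms, O10-H4 forms and H4-O4 breaks. C6-C1 turns into a single bond, C8-O10 becomes a single bond, and N9-C6 becomes double. The product carries a positive N9 and a negative O4.

As drawn, the step is an addition of a proline enamine to an aldehyde.

The forecaster reasoned that the acid would deliver H4 to O10 and lower the intrinsic barrier. The forecaster argued that the binding of the two molecules would offset much of the remaining cost. The forecaster expected the cage around C8 to push the saddle point upward from there. For the overall energy, trading the carbon-oxygen pi bond for a carbon-carbon sigma bond should pay. The forecaster reasoned that separating charge in the product would give much of that gain back. The contact between the positive nitrogen and the carboxylate should recover part of the penalty, so the products should lie below the reactants.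

Now the calculation. The measure is gas-phase electronic energy, from the separate molecules, save where noted. The neural network potential OrbMol v2 provided both energies and geometries.

The saddle point stands at a barrier of 17.9 kcal/mol above the isolated molecules, in electronic energy. The blind forecast of 6.0 kcal/mol for the barrier in electronic energy above the separate molecules turned out 11.9 kcal/mol too low. The path began from a single initial conformer.

Next, the kind of energy. In the Grimme treatment each vibration's entropy lies between that of a harmonic oscillator and that of a free rotor, the softer the vibration, the closer to the rotor, while zero-point energy and enthalpy stay harmonic. The barrier measured from the isolated molecules climbs by 16.0 kcal/mol as free energy (298 K, 1 atm, low modes after Grimme) replaces electronic energy. The free-energy figure is a barrier of 33.9 kcal/mol above the isolated molecules, in free energy.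

From where is the barrier counted? The two molecules can be taken apart or bound to each other. The saddle point also carries a barrier of 29.4 kcal/mol above the complex of the two partners, in electronic energy. From the two partners' complex the electronic barrier is 11.5 kcal/mol higher than from the separated molecules. The free-energy counterpart is a barrier of 30.7 kcal/mol above the two partners' complex, in free energy.

Last, where the step leads. This step shows a reaction energy of 7.2 kcal/mol from start to end of the path (from the complex, not from the separate molecules), in electronic energy. It also has a reaction energy of -4.4 kcal/mol between the isolated, relaxed molecules of both sides, in electronic energy. The blind guess of -9.0 kcal/mol for the reaction energy in electronic energy between the separate, relaxed molecules of both sides proved 4.6 kcal/mol too low. The potential imitates ωB97M-V/def2-TZVPD. To match DFT on similar steps, the energy of the saddle point was lowered by three tenths of a kcal/mol. Zero-point energy is missing from the electronic energies, and a hydrogen moves in this step.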